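We begin at the reactant end of the path, with the whole step written across the board: `C[N+:4](=[CH2:2])[CH-:5][C:3](CC#N)=[C:10](C)[CH3:9]>>C[N:4]([CH3:2])/[CH:5]=[C:3](/CC#N)[C:10](C)=[CH2:9]`. Let us read the left side slowly, atom by atom. N4 carries a methyl group, a double bond to the methylene carbon C2, and a single bond to C5. C5 bears one hydrogen and is joined to C3. C3 holds a methylene group that ends in the cyano group, and it is double-bonded to C10. C10 bears two methyl groups, and one of them is C9, which has H9 among its three hydrogens.

The step drawn here, read from left to right, is a [1,6] shift of hydrogen from a methyl group, cis to the dipole on the far carbon of the vinyl group, to the methylene end of a vinyl azomethine ylide, giving an N-methyl-1-aminodiene.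

Now we compare the two sides of the arrow. The chain runs C9, C10, C3, C5, N4, C2, and H9 stands at its one end on the left and at its other end on the right. One bond forms and one breaks: H9-C2 forms, and H9-C9 breaks. C2 has two hydrogens on the left and three on the right, which makes it a second methyl group on N4, while C9 is left as a methylene end. Along the chain, the drawing also demands a new pattern of double bonds. C9-C10 rises to a double bond, C3-C5 rises to a double bond, C10-C3 drops to a single bond, and N4-C2 drops to a single bond. In the drawing, N4 carries a formal plus and C5 a formal minus on the left, and the right side carries neither.

Two conventions go on the board next to the drawing. Throughout, unless something else is named, barriers are counted from the minimum at the reactant end of the path and given in electronic energy, in the gas phase, at B3LYP-D3(BJ)/def2-SVP. For the bonds, the charges are IAO charges and the bond orders are of Wiberg's kind, in the IAO basis.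

We put our eyes on H9 and the two carbons C9 and C2, and the point at 5% of the stretch of the path in which the bonds change has an electronic energy at B3LYP-D3(BJ)/def2-SVP in the gas phase of 1.2 kcal/mol above the minimum at the reactant end of the path, with 1.95 Å for H9-C2 (bond order 0.10), 1.13 Å for H9-C9 (0.84).

Where does the transition state lie? The transition state comes at 44% of the stretch of the path in which the bonds change. The two forming and breaking bonds have made 34% of their change in bond order at the transition state, on average: by that measure (under 40% early, over 60% late) it is early; where it lies on the way, in per cent of the stretch, is another measure.

How high is the transition state? The calculation gives a 3.6 kcal/mol barrier in electronic energy above the minimum at the reactant end of the path at B3LYP-D3(BJ)/def2-SVP in the gas phase. Right beside it we write a 6.9 kcal/mol barrier in electronic energy above the minimum at the reactant end of the path at ωB97M-V/def2-TZVP//B3LYP-D3(BJ)/def2-SVP in the gas phase. The path has a single stage.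

We look again at H9 with C2 and C9, and the point at 95% of the stretch of the path in which the bonds change has an electronic energy at B3LYP-D3(BJ)/def2-SVP in the gas phase of 15.7 kcal/mol below the minimum at the reactant end of the path, with 1.11 Å for H9-C2 (bond order 0.88), 1.94 Å for H9-C9 (0.06). At 95% of that stretch the path is not yet at its end: the energy there lies 6.4 kcal/mol above the minimum at the product end of the path. In the calculation the step has a -22.1 kcal/mol reaction energy in electronic energy between the minima at the two ends of the path at B3LYP-D3(BJ)/def2-SVP in the gas phase.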